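`[N-:8]=[N+:2]=[O:4].COC(=O)CC[C:1]#[CH:6]`

Two bonds have to be made, O4-C6 and N8-C1, in `[N-:8]=[N+:2]=[O:4].COC(=O)CC[C:1]#[CH:6]>>COC(=O)CC[c:1]1[n:8][n:2][o:4][cH:6]1`. As drawn, from left to right, this step is a 1,3-dipolar cycloaddition of nitrous oxide to an alkyne. Nothing has to come apart outright: C6-C1, O4-N2 and N2-N8 stay in the new ring as links between the same atoms.

Read the two partners the way you read any drawing on the group-meeting board. In the alkyne, C1 and C6 are joined by the triple bond. C1 carries the two-carbon chain that runs to the ester group, and C6 carries one hydrogen. The ester group is drawn unchanged on both sides of the arrow. In nitrous oxide, N2 stands in the middle with the formal positive charge, N8 sits at one end with the formal negative charge, and O4 sits at the other end. The labels pair up the ends: N8 goes onto C1, the carbon with the chain, and O4 goes onto C6, the carbon with the hydrogen. The hydrogen stays on C6 in the drawn product, and the chain stays on C1. Neither partner has a ring to start with, so the whole ring is new. Read round the drawn product, it runs C1, N8, N2, O4, C6 and back to C1, five atoms in all.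

Anyone planning around this step wants the height of the barrier and the place of the transition state on the path. Two conventions come with those numbers. Unless something else is named, an energy here is an electronic energy at B3LYP-D3(BJ)/def2-SVP in the gas phase and a barrier is counted from the complex of the two partners. Bond orders are Wiberg bond orders in the IAO basis. The path runs in one stage.

Where does the transition state lie? 33% of the stretch of the path in which the bonds change lies before the transition state. The atoms to watch there are N8 and C1, and O4 and C6: once 33% of the stretch of the path in which the bonds change lies behind, the electronic energy at B3LYP-D3(BJ)/def2-SVP in the gas phase has come to 27.0 kcal/mol above the complex of the two partners; O4-C6 measures 2.12 Å (bond order 0.29), N8-C1 measures 2.05 Å (0.36).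

How high is the barrier? The climb comes out as a 27.0 kcal/mol barrier in electronic energy above the complex of the two partners at B3LYP-D3(BJ)/def2-SVP in the gas phase. Beside it stands a 31.1 kcal/mol barrier in electronic energy above the complex of the two partners at ωB97M-V/def2-TZVP//B3LYP-D3(BJ)/def2-SVP in the gas phase.

And how far have the two new bonds come at the transition state? The two forming bonds have made 27% of their change in bond order at the transition state, on average: by that measure (under 40% early, over 60% late) it is early; where it lies on the way, in per cent of the stretch, is another measure.

Then look again at O4-C6 and N8-C1: once 99% of the stretch of the path in which the bonds change lies behind, the electronic energy at B3LYP-D3(BJ)/def2-SVP in the gas phase has come to 36.7 kcal/mol below the complex of the two partners; O4-C6 measures 1.40 Å (bond order 1.11), N8-C1 measures 1.41 Å (1.19). The point at 99% of that stretch is not the path's end: its energy stands 6.1 kcal/mol above the minimum at the product end of the path. The calculation finds a reaction energy that comes to -42.8 kcal/mol in electronic energy between the minima at the two ends of the path at B3LYP-D3(BJ)/def2-SVP in the gas phase.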